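In `CO[B:5](OC)[CH2:8][C:9](C1CCCC1)=[O:1]>>CO[B:5](OC)[O:1][C:9](C1CCCC1)=[CH2:8]`, B5-O1 forms and B5-C8 breaks. As drawn, from left to right, this step is a 1,3-shift of boron from carbon to oxygen in an alpha-boryl ketone. The molecule on the left is a dimethyl boronate: its boron atom B5 carries two methoxy groups and the methylene carbon C8, which gives B5 two oxygen neighbours and one carbon neighbour. C8 is joined to the carbonyl carbon C9 of a ketone, and C9 also bears a cyclopentyl group and the carbonyl oxygen O1, which on this side has no bond to boron. The molecule on the right is an isomer of the first, a borate ester of an enol: B5 is bonded to three oxygen atoms, those of the two methoxy groups and O1. O1 bridges B5 and C9 on this side, and C9-O1 drops to a single bond. C8-C9 rises to a double bond. The ketone of the left side has no counterpart on the right: in its place stands an alkene whose inner carbon C9 is single-bonded to O1 and to the cyclopentyl group, and whose terminal carbon C8 is a methylene end. The two levels differ in how the energy is computed, not in the structures: the geometries are those of B3LYP-D3(BJ)/def2-SVP; electronic energies in the gas phase are used throughout; a reaction energy is the difference between the reactant and the product, each at its lowest located minimum. At M06-2X/def2-TZVP this step's reaction energy is -13.0 kcal/mol; at ωB97M-V/def2-TZVP it is -9.8 kcal/mol; the shift is +3.2 kcal/mol. Among the 68 steps counted for this class, the same change of level shifts the reaction energy by +2.8 kcal/mol in the median, by +2.5 kcal/mol to +3.6 kcal/mol in eight of ten; among those counted, this step lies inside that span. For a further step in this class, its reaction energy at M06-2X/def2-TZVP plus 2.8 kcal/mol stands for the one at ωB97M-V/def2-TZVP, with a margin of 0.8 kcal/mol, as far as that span reaches from the median; what the margin covers is the shift's spread among the counted steps, not the error of either level. This step by the rule: -13.0 kcal/mol plus 2.8 kcal/mol comes to -10.2 kcal/mol; the calculation at ωB97M-V/def2-TZVP has -9.8 kcal/mol, 0.4 kcal/mol away, inside the margin.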